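The 4-cyanophenyl member is `C[B:4](C)[C@H:6]1[CH:1]=[CH:8][CH:3]=[C:5]1c1ccc(C#N)cc1>>C[B:4](C)[C@@H:1]1[CH:6]=[C:5](c2ccc(C#N)cc2)[CH:3]=[CH:8]1`, and the bromo member is `C[B:4](C)[C@H:6]1[CH:1]=[CH:8][CH:3]=[C:5]1Br>>C[B:4](C)[C@@H:1]1[CH:6]=[C:5](Br)[CH:3]=[CH:8]1`.

Taken from left to right as drawn, the one reaction is a [1,5]-sigmatropic shift of a boryl group around a cyclopentadiene ring and so is the other.

The 4-cyanophenyl member and the bromo member share one frame: a ring of five carbon atoms with one saturated ring carbon, and on that carbon a boron atom that carries two methyl groups. In each member the left-hand side has this saturated carbon at C6, and the right-hand side has it at C1. Between the two sides, B4-C1 forms and B4-C6 breaks. In the ring, C1-C8 and C3-C5 drop to single bonds, and C6-C5 and C8-C3 rise to double bonds. The one group that is changed stands on C5 on both sides: a 4-cyanophenyl group in the 4-cyanophenyl member, a bromine atom in the bromo member. The group therefore sits on an atom whose two ring bonds both change. On the left-hand side, C5 is bonded directly to C6, so the group is next to the carbon that holds boron. On the right-hand side, C6 stands between C5 and C1, so one ring atom separates the carbon that bears the group from the carbon that holds boron.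

The structures of reactants and products were optimised once, in the gas phase, and both media use them; lower means more negative or less positive, and a lower member is named only where the two differ by more than 1.0 kcal/mol; neither the kind of energy nor the level changes: each number is an electronic reaction energy at B3LYP-D3(BJ)/def2-SVP; for both members the reaction energy is taken between the reactant and the product, each at its lowest located minimum, right-hand side less left-hand side.

Taken in the gas phase, the reaction energy is 2.7 kcal/mol in the 4-cyanophenyl member's case and 1.3 kcal/mol in the bromo member's; the difference comes to 1.4 kcal/mol, and the lower value belongs to the bromo member.

In a conductor-like polarizable continuum model of acetonitrile the reaction energy of the 4-cyanophenyl member is 3.0 kcal/mol and that of the bromo member 1.1 kcal/mol, so that the bromo member lies 1.9 kcal/mol lower.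

On paper, the bromo member's reaction forwards and the 4-cyanophenyl member's backwards add up to an exchange, whose energy is the bromo member's reaction energy less the 4-cyanophenyl member's.

The 4-cyanophenyl member's reaction energy shifts by +0.3 kcal/mol between the gas phase and the conductor-like model of acetonitrile; the bromo member's shifts by -0.2 kcal/mol: the difference goes from -1.4 kcal/mol to -1.9 kcal/mol, a change of 0.5 kcal/mol.

For this class the count runs over 65 pairs, which draw on 50 reactions: the median sizes are 0.2 kcal/mol for the shift of a reaction energy and 0.3 kcal/mol for the change of a difference; in eight pairs out of ten the change stays at 0.9 kcal/mol or less; a lower member can be named in the gas phase in 47 pairs: in the conductor-like model of acetonitrile the same member is lower in 46, the other in none, and the call is too close in 1; this pair was itself counted.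

Looking ahead to the next pair of this class, take the difference in the conductor-like model of acetonitrile to be its value in the gas phase: within 0.9 kcal/mol of that value eight times out of ten; of the 47 ranked pairs the ranking survives in 46; for a single reaction energy the median shift, 0.2 kcal/mol, is not above the 0.3 kcal/mol by which a difference changes; what is measured is the change of medium, not the error of the continuum model.

In this pair the difference changes by 0.5 kcal/mol, within the rule's 0.9 kcal/mol; and the bromo member keeps the lower reaction energy from the gas phase to the conductor-like model of acetonitrile.

How often such an estimate holds was counted on some computed cases of the class; for further cases it may hold less often.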